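The ring of `C/N=C1/C[CH2:4][O:7]1` holds three carbon atoms and one oxygen atom, with C4 and O7 as neighbours in it; the step as drawn is `C/N=C1/C[CH2:4][O:7]1>>C/N=C1/C[C-:4]=[O+:7]1.[H][H]`. The steps classed with this one are steps that start from one molecule, taken from two public data sets and computed anew; they share one pattern of bonds with it: a hydrogen-hydrogen bond forms, two carbon-hydrogen bonds break and a carbon-oxygen single bond becomes a double bond. In the steps of one class the same bonds change and the same ones share an atom; the members have at most 8 non-hydrogen atoms. C4 is a methylene carbon: it bears the hydrogens H4a and H4b and is also bonded to O7 and to the second ring methylene group. That group joins C4 to the ring carbon that carries the exocyclic carbon-nitrogen double bond, and the nitrogen of this double bond bears a methyl group. O7, the ring oxygen, is bonded to C4 and to the same ring carbon. Both hydrogens that are lost are bound to the one carbon C4: C4-H4b and C4-H4a break, and H4b-H4a forms, which gives dihydrogen, `[H][H]`. At the saddle point C4, H4a and H4b form a ring of three atoms, and O7 lies outside it. C4-O7 rises to a double bond. In `C/N=C1/C[C-:4]=[O+:7]1` C4 bears no hydrogen and a formal negative charge, and O7 bears a formal positive charge. Both barriers count from the minimum at the reactant end of the path, at B3LYP-D3(BJ)/def2-SVP in the gas phase, with geometries and harmonic frequencies of that level; in this class one molecule passes through the saddle point. The energy that vibrations keep at absolute zero, the zero-point energy, differs between starting point and saddle point: that difference is added to the electronic barrier. With zero-point energy the barrier of this step reads 87.4 kcal/mol, in electronic energy 94.3 kcal/mol: they differ by the correction, -6.9 kcal/mol. 64 of this class's steps give a median correction of -6.6 kcal/mol; their middle four fifths span -7.0 kcal/mol to -6.3 kcal/mol; the step told here lies inside that range. Taking 6.6 kcal/mol off the electronic barrier of each of these steps gave the one with zero-point energy to within 0.4 kcal/mol in at least four cases in five: the margin to keep. Here: 94.3 kcal/mol less 6.6 kcal/mol leaves 87.7 kcal/mol, against 87.4 kcal/mol computed: 0.3 kcal/mol apart, inside the margin.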